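`[Au+:3]<-1(<-[C:5](c2c([NH2:6])c(cc(OC)c2)C2CCN([N:7]=2)C(C2CCCC2)=O)#[C:2]1C)<-[C:4]1N(C=CN1c1c(cc(C)cc1C)C)c1c(cc(C)cc1C)C`

The methoxy group on the benzene ring, the pyrazoline ring with N7 and its cyclopentyl carbonyl group, and the methyl on C2 stay in place on both sides of the step. The step reads as follows: `[Au+:3]<-1(<-[C:5](c2c([NH2:6])c(cc(OC)c2)C2CCN([N:7]=2)C(C2CCCC2)=O)#[C:2]1C)<-[C:4]1N(C=CN1c1c(cc(C)cc1C)C)c1c(cc(C)cc1C)C>>[Au:3]([C:5]1c2cc(OC)cc(C3CCN([N:7]=3)C(=O)C3CCCC3)c2[NH2+:6][C:2]=1C)<-[C:4]1N(C=CN1c1c(cc(C)cc1C)C)c1c(C)cc(cc1C)C`. An arrow in the drawing marks a ligand atom that lends electrons to the metal, and arrows from neighbouring carbons stand for one side-on hold. At the start Au3 bears a dimesityl imidazolylidene carbene, and the alkyne C5-C2 is the other partner on Au3. N6 carries H6 and stands on the benzene ring next to the carbon that bears C5, and the pyrazoline ring stands on the carbon beyond N6. The step is the closure of a five-membered ring by a neighbouring heteroatom on a gold-bound alkyne. In the drawing C2-N6 forms while Au3-C2 breaks, and the new ring holds C5, C2, N6 and two benzene carbons. The source of both energies and geometries is a neural network potential, OrbMol v2. The complex is a singly charged cation, taken without a counterion.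

The forecaster was given the structures, the type of step, the method and a remark on the start, and no number. The forecaster took the carbene as a strong donor that left the gold somewhat less electrophilic than a phosphite partner would, yet stabilised the vinyl gold to come, and it gave the mesityl wings little steric role. It judged N6 a moderate nucleophile, its lone pair partly delocalised into a ring enriched by the methoxy group, and already held near C2 by the ortho geometry. The main cost, in its view, lay in bending the alkyne, slipping the gold from a side-on hold toward an end-on hold on C5, and ring strain, while the methyl on C2 added slight hindrance but helped carry positive charge; a modest barrier followed. For the end of the step it weighed charge moved from the metal onto N6, unfavourable in the gas phase, against a new carbon-nitrogen bond and a strong gold-carbon bond, with N7 accepting a strong hydrogen bond from the ammonium, and it settled on a mildly downhill step. At the transition state it pictured an early-to-middle passage, with the forming bond still fairly long and the gold well on its way toward C5.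

OrbMol v2 aims to copy ωB97M-V/def2-TZVPD; a small network taught at this level on similar steps corrected the electronic energies. Zero-point energy is left out of the electronic energies. Energies are gas-phase electronic energy, counted from the starting form. The path passes through a saddle point 12.4 kcal/mol above the start. The path started from one initial conformer. On the barrier the forecaster named 13.0 kcal/mol, which is 0.6 kcal/mol too high. The step ends 13.6 kcal/mol below its start, which leaves a return barrier of 26.0 kcal/mol. For end minus start the forecast was -6.0 kcal/mol, 7.6 kcal/mol too high. At the top of the barrier C2-N6 is 2.28 Å, in the final form 1.51 Å. For C2-N6 at the saddle point the guess was 2.03 Å, 0.25 Å too short. At the top of the barrier Au3-C2 is 2.67 Å; it is 2.23 Å in the starting form and 3.05 Å in the final form. The forecast of 2.70 Å for Au3-C2 at the saddle was 0.03 Å too long. At the top of the barrier Au3-C5 stands at 2.08 Å; it is 2.23 Å in the starting form and 2.04 Å in the final form. C5-C2 comes to 1.26 Å at the top of the barrier, against 1.23 Å in the starting form and 1.34 Å in the final form. At the top of the barrier the angle Au3-C5-C2 comes to 103°; it is 74° in the starting form and 128° in the final form. The angle C4-Au3-C5 moves from 176° at the top of the barrier to 177° in the final form. In the starting form Au3-C4 is 2.03 Å, at the top of the barrier 2.03 Å, in the final form 2.04 Å. In the starting form H6···N7 is 1.9 Å, at the top of the barrier 2.0 Å, in the final form 2.5 Å. By this distance, the hydrogen bond from the ammonium to N7 is weaker than the forecaster expected.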